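`[CH:6]#[N+:9][NH-:8].c1cncc(C[C:7]#[CH:1])c1`

Five atoms form the ring in which the bonds change: C6, N9, N8, C1 and C7. Nothing about them is taken on trust here. The reaction as drawn is `[CH:6]#[N+:9][NH-:8].c1cncc(C[C:7]#[CH:1])c1>>c1cncc(C[c:7]2[cH:6][n:9][nH:8][cH:1]2)c1`.

As drawn, from left to right, this step is a 1,3-dipolar cycloaddition of a nitrile imine to an alkyne.

Read the left side atom by atom. C6 carries one hydrogen and a triple bond to N9. N9 bears the positive charge and is bonded to N8. N8 bears the negative charge and one hydrogen. In the partner, C7 and C1 share a triple bond. C1 carries a hydrogen; C7 carries the methylene group that links it to the pyridine ring.

Now the right side. C6, N9, N8, C1 and C7 stand in one five-membered ring, with the methylene group on C7. C6, C1 and N8 each keep their hydrogen there. Two bonds form, C6-C7 and N8-C1, and each joins an end of the three-atom chain to an end of the triple bond. C6-N9 and C7-C1 are drawn as triple bonds on the left and lie inside the ring on the right. N9-N8 joins the two nitrogens on both sides. The drawing shows two ends of a path and nothing between them.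

Terms come before numbers: here the level is B3LYP-D3(BJ)/def2-SVP in the gas phase, energies are told in electronic energy and a barrier is measured from the complex of the two partners, save where something else is named. Bond orders are Wiberg bond orders in the IAO basis.

Where on the path does the transition state lie? The transition state lies at 22% of the stretch of the path in which the bonds change. What separates C6 from C7 and N8 from C1 at that place? 22% into the stretch of the path in which the bonds change, the electronic energy at B3LYP-D3(BJ)/def2-SVP in the gas phase stands at 14.1 kcal/mol above the complex of the two partners; C6-C7 is 2.32 Å long (bond order 0.24), N8-C1 is 2.40 Å long (0.22). How high is that, counted as a barrier? The calculation finds a barrier that comes to 14.1 kcal/mol above the complex of the two partners, in electronic energy at B3LYP-D3(BJ)/def2-SVP in the gas phase. Beside it stands a barrier that comes to 14.9 kcal/mol above the complex of the two partners, in electronic energy at ωB97M-V/def2-TZVP//B3LYP-D3(BJ)/def2-SVP in the gas phase.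

Early or late, then, and by what yardstick? Early or late is judged here by the bond orders: on average the two forming bonds have come 17% of their way at the transition state (early under 40%, late over 60%), which makes it early; the place on the way, in per cent of the stretch, is a second measure. The path has a single stage.

What do C6-C7 and N8-C1 show at the point near the middle of the stretch? 49% into the stretch of the path in which the bonds change, the electronic energy at B3LYP-D3(BJ)/def2-SVP in the gas phase stands at 2.5 kcal/mol below the complex of the two partners; C6-C7 is 1.94 Å long (bond order 0.68), N8-C1 is 2.13 Å long (0.59).

The point at 49% of that stretch is not the path's end: its energy stands 99.0 kcal/mol above the minimum at the product end of the path. The calculation gives a reaction energy that comes to -101.5 kcal/mol between the minima at the two ends of the path, in electronic energy at B3LYP-D3(BJ)/def2-SVP in the gas phase.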